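The bonds to make and break, by label, all come from this one line: `C[Si](C)(C)[CH:3]=[N+:8]=[N-:1].CC(=O)[C:6]#[CH:2]>>CC(=O)[C:6]1=[CH:2][C@H:3]([Si](C)(C)C)[N:8]=[N:1]1`. The step drawn here, read from left to right, is a 1,3-dipolar cycloaddition of a diazo compound to an alkyne.

Two bonds form, C3-C2 and N1-C6. Nothing breaks outright: no atom leaves, and every atom of both reactants is still there in the product. C3-N8 drops to a single bond. C2-C6 drops to a double bond. N8-N1 is drawn as a double bond on both sides of the arrow, so the drawing alone says nothing about it.

Now the partners. The diazo compound is a chain of three atoms: C3, N8, N1. C3 bears one hydrogen and a trimethylsilyl group, a silicon with three methyl groups on it. N8 carries the formal positive charge and N1 the formal negative charge. The alkyne has C2 and C6 as its triple-bonded carbons. C2 is the terminal carbon and bears one hydrogen; C6 bears an acetyl group, so this partner is also a methyl ketone.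

Pairing as drawn: C3, the carbon with silicon on it, bonds to C2, the alkyne carbon with hydrogen on it. N1 bonds to C6, the alkyne carbon with the acetyl group on it. At the saddle point the reacting atoms form a ring of five atoms.

New in the product is a five-membered ring with no formal charges left. It has a ring double bond between carbons and another between nitrogens. C3 now bears hydrogen, the trimethylsilyl group, C2 and N8, which makes it a stereocentre, drawn as one configuration. C6 bears the acetyl group and N1.

The geometries come from B3LYP-D3(BJ)/def2-SVP; the barriers, electronic energies in the gas phase, count from the separated molecules. This step's barrier reads 13.7 kcal/mol at B3LYP/def2-SVP and 5.2 kcal/mol at B3LYP-D3(BJ)/def2-SVP, a move by -8.5 kcal/mol. The class's own record, 226 steps computed alike: a median move of -7.9 kcal/mol, eight of ten from -9.7 kcal/mol to -6.2 kcal/mol: this step lies inside that span. A next step of this class computed alike: its barrier at B3LYP/def2-SVP plus the class's median, give or take 1.8 kcal/mol, is what to expect at B3LYP-D3(BJ)/def2-SVP: it held in eight of ten or more of these steps. On this step itself 13.7 kcal/mol with the median added gives 5.8 kcal/mol, 0.6 kcal/mol from the 5.2 kcal/mol at B3LYP-D3(BJ)/def2-SVP: within that allowance.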